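Student: How high is the barrier for closing `C=C(O)C(=C)/C=[NH+]\[O-]` to `C=C(O)C(=C)C1NO1`, and what does the transition state look like?

Let us begin with what a forecaster could see before any number existed, and what was hidden. Visible were the two drawn structures, the list of bonds that change, the method and the medium. Hidden were every energy, every length and every bond order. In the labelled reaction `C=C(O)C(=C)/[CH:2]=[NH+:4]\[O-:9]>>C=C(O)C(=C)[CH:2]1[O:9][NH:4]1`, the oxygen O9 carries a formal negative charge and sits on N4, which carries a formal positive charge and is doubly bonded to C2. In the product C2, N4 and O9 make a ring of three atoms. C2-O9 forms, and C2-N4 drops to a single bond. C2 also carries a chain with two carbon-carbon double bonds and a hydroxy group.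

From this the forecaster reasoned that O9 would have to swing round toward C2. It reasoned that such a closure should be costly because the charge separation, which it mistakenly took to stabilise the starting material, would have to be dismantled; the stabilisation really comes from π delocalisation over C2, N4 and O9. The forecaster thought that the unsaturated chain on C2 would stabilise the reactant by delocalisation, and that this should be given up once C2 became saturated. It reasoned that the substituent would therefore add to the barrier, and it guessed its value on that reasoning. For the geometry, the forecaster pictured N4 as pyramidal with O9 partway round. It expected a carbon-oxygen separation roughly midway between its start and its end. The forecaster judged that the transition state would be central.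

Now to the calculation, geometry before energy. The optimised saddle point, where the reacting atoms form a ring of three atoms, has a single imaginary frequency of 699i cm-1, and along the whole route the path runs in one stage. The new contact appears there as C2-O9 measuring 2.00 Å at the transition state, to be set beside C2-O9 measuring 1.41 Å at the product end of the path. On that distance, the blind forecast of 1.90 Å for C2-O9 at the transition state is 0.10 Å shorter than the calculated value and counts as a hit.

How far have the bonds come at the saddle point? A word on definitions is needed: by bond order is meant the Wiberg bond order in the IAO basis, by charge the IAO charge, at B3LYP-D3(BJ)/def2-SVP. The analysis shows a C2-O9 bond order of 0.36 at the transition state, along with a C2-N4 bond order of 1.30 and an N4-O9 bond order of 1.00. C2-O9 has covered 8% of the way to its product bond order. The blind forecast that the transition state would be central does not hold: the transition state is early.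

The charges can be followed on the two atoms that join. Carbon has a charge of -0.07 e on C2 at the reactant end of the path and a charge of 0.18 e on C2 at the transition state. Oxygen has a charge of -0.46 e on O9 at the reactant end of the path and a charge of -0.48 e on O9 at the transition state.

Finally the energies, with their convention stated once: barriers are counted from the minimum at the reactant end of the path; unless something else is named they are given in electronic energy, in the gas phase, at ωB97M-V/def2-TZVP//B3LYP-D3(BJ)/def2-SVP. Between the two minima the computed path has a reaction energy of 7.9 kcal/mol in electronic energy between the minima at the two ends of the path at ωB97M-V/def2-TZVP//B3LYP-D3(BJ)/def2-SVP in the gas phase. For your main question the calculation finds a barrier in electronic energy above the minimum at the reactant end of the path at ωB97M-V/def2-TZVP//B3LYP-D3(BJ)/def2-SVP in the gas phase that comes to 45.7 kcal/mol. As to that height, the blind forecast of 34.0 kcal/mol for the barrier in electronic energy above the minimum at the reactant end of the path at ωB97M-V/def2-TZVP//B3LYP-D3(BJ)/def2-SVP in the gas phase lies 11.7 kcal/mol under the calculated value.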